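In `C/[CH:5]=[CH:7]/[CH2:1][SiH2:8]C1CC1>>C[C@H:5]([CH:7]=[CH2:1])[SiH2:8]C1CC1`, you have to make Si8-C5 and break Si8-C1. The step drawn here, read from left to right, is a 1,3-silyl shift of an allylsilane. What are you looking at on the left? The reactant, `C/[CH:5]=[CH:7]/[CH2:1][SiH2:8]C1CC1`, is a chain of four carbons with a silicon atom on one end. Read along that chain. A methyl group stands on C5, C5 carries a double bond to C7, drawn trans, and C7 is joined to the methylene carbon C1, which holds Si8. What else sits on the silicon? Si8 bears two hydrogens and a cyclopropyl group, a three-membered carbon ring. Is that ring opened anywhere? You find it intact on both sides of the arrow, and the two hydrogens on silicon stay too. So Si8 keeps three of its four substituents and exchanges the fourth, C1, for C5. What happens to the carbon chain? C1-C7 rises to a double bond, and C7-C5 drops to a single bond. C7 stands between the two ends of this three-carbon unit, forms no bond to Si8 and keeps its one hydrogen. Now the right-hand side. The product, `[CH2:1]=[CH:7][C@@H:5](C)[SiH2:8]C1CC1`, has Si8-C5 as its new bond and a vinyl group made of C7 and C1, with C1 as a methylene end. C5 now bears four different groups, namely hydrogen, methyl, Si8 and C7, and you see it drawn as a stereocentre with one definite configuration. Gas phase, electronic energies, barriers from the reactant at its lowest located minimum; the geometries come from B3LYP-D3(BJ)/def2-SVP. The barrier of this step: 49.5 kcal/mol at B3LYP/def2-SVP; 48.1 kcal/mol at B3LYP-D3(BJ)/def2-SVP; the move, -1.4 kcal/mol. Eight of ten of the 138 steps of its class computed alike show a move between -2.6 kcal/mol and -0.4 kcal/mol, with a median of -1.6 kcal/mol: this step lies inside that span. What to allow for on a next step of this class computed alike: 1.2 kcal/mol around the barrier at B3LYP/def2-SVP with the class's median added, as in eight of ten or more of these steps. This step's own sum, 47.9 kcal/mol, misses its barrier at B3LYP-D3(BJ)/def2-SVP by 0.2 kcal/mol: within the allowance; with nothing added the two barriers lie 1.4 kcal/mol apart; this step is itself among the 138 steps counted.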